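`F[C:9]([CH:5]=[CH2:2])=[CH2:6].c1coc([CH:4]=[S:1])n1`

The bonds to be made are C6-C4 and C2-S1, in `F[C:9]([CH:5]=[CH2:2])=[CH2:6].c1coc([CH:4]=[S:1])n1>>F[C:9]1=[CH:5][CH2:2][S:1][C@@H:4](c2ncco2)[CH2:6]1`. C4-S1 drops to a single bond, C5-C2 drops to a single bond and C6-C9 drops to a single bond, while C9-C5 rises to a double bond. Now swap one group: the bromo member starts from `[CH2:2]=[CH:5][C:9](=[CH2:6])Br`, with the same partner `[S:1]=[CH:4]c1ncco1`, and carries the bromo group on C9 where the fluoro member carries the fluoro group. C9 forms neither new bond itself; it is joined directly to C6, one end of C6-C4, and to C5.

A careful reader wants three things established and takes none of them on trust. Does the swap touch the barrier at all? Does it touch the balance between the two new bonds? Does it leave any mark on the charges at the reacting atoms?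

Barriers need a stated footing: unless something else is named, barriers are counted from the separated molecules and given in electronic energy, in the gas phase, at ωB97M-V/def2-TZVP//B3LYP-D3(BJ)/def2-SVP. For the swap itself, from the fluoro member to the bromo member the barrier in electronic energy above the separated molecules at ωB97M-V/def2-TZVP//B3LYP-D3(BJ)/def2-SVP in the gas phase goes down by 1.3 kcal/mol, from 8.3 kcal/mol to 7.0 kcal/mol. A gap in energy says nothing yet about structure, and the saddle points still have to be inspected.

Bond progress and charge need a definition as well: the charges are IAO charges and the bond orders are of Wiberg's kind, in the IAO basis, at B3LYP-D3(BJ)/def2-SVP. Where on the path does the saddle point stand in each case? The transition state is early in both members. C6 is bonded to C9, and the bond to test is C6-C4, against C2-S1. Which of the two has come further? At the transition state of the fluoro member, C2-S1 is further along than C6-C4, and at the transition state of the bromo member, C2-S1 is further along than C6-C4. How evenly do the two bonds change? The synchronicity at the transition state of the fluoro member, 0.77, is larger than that at the transition state of the bromo member, 0.61. Is the overall progress any different? The two members are about the same in the mean share of their change in bond order that the two forming bonds have made and the charge on C2, all at the transition state.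

Now the atoms of C6-C4, starting at C6. The charge on C6 at the transition state of the bromo member, -0.28 e, is more positive than that at the transition state of the fluoro member, -0.31 e. At C4 the calculation finds C4 with a charge of -0.28 e at the transition state of the fluoro member and C4 with a charge of -0.30 e at the transition state of the bromo member. Where does each step end? Here, the reaction energy in electronic energy between the separate, relaxed molecules of the two sides at ωB97M-V/def2-TZVP//B3LYP-D3(BJ)/def2-SVP in the gas phase for the fluoro member, -43.7 kcal/mol, and that for the bromo member, -44.5 kcal/mol, are about the same.

One reacting atom of the question remains: S1. The charge on S1 at the transition state of the bromo member, 0.12 e, is more positive than that at the transition state of the fluoro member, 0.04 e. Does the barrier go with the charge on S1 in this pair?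

In this pair the lower barrier in electronic energy above the separated molecules at ωB97M-V/def2-TZVP//B3LYP-D3(BJ)/def2-SVP in the gas phase goes with the more positive charge on S1 at the transition state.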